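I look at the drawing before anything else. `C[CH:8]=[O:3].N/[CH:4]=[CH:5]\O>>C[CH:8]1[O:3][CH:5](O)[CH:4]1N`. C8 is a carbonyl carbon. It carries a methyl group and a hydrogen, and O3 sits on it by a double bond. In the other partner, C4 and C5 share a double bond. C4 carries an amino group. C5 carries a hydroxyl group. So each carbon of that double bond has one heteroatom on it, and the two groups stand on different carbons.

Now I read off what must happen. In the drawn product C8 is joined to C4, and O3 is joined to C5. So C8-C4 forms and O3-C5 forms. That makes two new bonds. C5-C4 drops to a single bond. C8-O3 drops to a single bond. No bond breaks. I trace the ring in the product: C8, O3, C5, C4, and back to C8. That is four atoms, one of them oxygen. The amino group stays on C4, the hydroxyl group stays on C5, and the methyl group stays on C8.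

How should this run, and what should it cost? I set down the forecaster's reasoning before any number. The forecaster reasoned that this would be a formal two-plus-two closure and that a symmetric path would be awkward. It reasoned that the hydroxyl oxygen would push electron density onto C4. The forecaster expected C4 to attack C8 as the electrophilic carbon. It thought that positive charge would build on C5 and that negative charge would gather on O3. The forecaster concluded that C8-C4 would change earlier than O3-C5. It reasoned that O3 would then close onto C5 in the collapse of a charge-separated region. The forecaster pictured a single transition state with two stages along the path. The forecaster judged the transition state central. The forecaster reasoned that forming a four-membered ring from two neutral partners would be costly. It thought that the two groups on the double bond and the small aldehyde would lower that cost. The forecaster inferred a figure for the barrier from this.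

Time to turn to the calculation. Barriers are counted from the complex of the two partners; unless something else is named they are given in electronic energy, in the gas phase, at B3LYP-D3(BJ)/def2-SVP. By bond order is meant the Wiberg bond order in the IAO basis.

I fix my eye on the two new contacts, C8-C4 and O3-C5. I want each length and its bond order, with the energy beside them. Take a point on the climb. At 25% of the stretch of the path in which the bonds change the electronic energy at B3LYP-D3(BJ)/def2-SVP in the gas phase is 42.9 kcal/mol above the complex of the two partners, with C8-C4 at 2.06 Å (bond order 0.23), O3-C5 at 2.34 Å (0.07).

Next I look for the summit. Where does it lie? The transition state comes at 45% of the stretch of the path in which the bonds change. The summit carries a barrier in electronic energy above the complex of the two partners at B3LYP-D3(BJ)/def2-SVP in the gas phase that comes to 55.6 kcal/mol. Beside it I set a barrier in electronic energy above the complex of the two partners at ωB97M-V/def2-TZVP//B3LYP-D3(BJ)/def2-SVP in the gas phase that comes to 51.9 kcal/mol. The blind forecast of 28.0 kcal/mol for the barrier in electronic energy above the complex of the two partners at B3LYP-D3(BJ)/def2-SVP in the gas phase was 27.6 kcal/mol too low.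

As for the place of the saddle point, the blind forecast that the transition state would be central holds: judged by how far the bond changes have come, the transition state is central.

On to the sequence of the new bonds. The forecast that C8-C4 would change before O3-C5 along the path has the numbers leaning its way: they put C8-C4 ahead, though not by enough on every measure for a firm call.

And the shape of the whole path? The forecast that the path would run in two stages does not hold: the path runs in one stage.

Now I step over the summit. I look at the same two contacts once more, and at their energy. At 49% of the stretch of the path in which the bonds change the electronic energy at B3LYP-D3(BJ)/def2-SVP in the gas phase is 54.7 kcal/mol above the complex of the two partners, with C8-C4 at 1.80 Å (bond order 0.65), O3-C5 at 2.15 Å (0.32). The point at 49% of that stretch is not the path's end: its energy stands 56.4 kcal/mol above the minimum at the product end of the path. The calculation gives a reaction energy of -1.7 kcal/mol in electronic energy between the minima at the two ends of the path at B3LYP-D3(BJ)/def2-SVP in the gas phase.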